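`C[C-:9]=[N+:7]=[C:3](C)C.N[CH:6]=O`

Methyl groups sit at both ends of the chain of C9, N7 and C3, one on C9 and two on C3, while C6 of formamide carries H6, an amino group and the carbonyl oxygen; the reaction as drawn is `C[C-:9]=[N+:7]=[C:3](C)C.N[CH:6]=O>>C/[CH:9]=[N:7]/[C:3](C)(C)[C:6](N)=O`. A class here gathers steps in which the same bonds change; in this step a carbon-carbon bond forms, a carbon-hydrogen bond forms, a carbon-hydrogen bond breaks and a carbon-nitrogen double bond becomes a single bond; its fellow members are steps that start from two molecules, from a public data set, recomputed here. In the steps of one class the same bonds change and the same ones share an atom; the members have at most 9 non-hydrogen atoms. The partner on the left is a three-atom chain joined by two double bonds as drawn, with a formal negative charge on C9 and a formal positive charge on N7. Neither C9 nor C3 carries a hydrogen in this molecule. The partner on the right is formamide, and C6 is its one carbon atom, bonded to nitrogen, to oxygen and to H6. Two bonds form in this step and one breaks. C6-H6 breaks, and H6 ends up on C9 in the new bond C9-H6. The new bond C3-C6 joins the two molecules through their carbon atoms. C3-N7 drops to a single bond. In the one molecule of the product, C9 now bears the former H6, C3 bears the amide carbon C6 beside its two methyl groups, and the formal charges on C9 and N7 are gone. Electronic energies in the gas phase, barriers from the separated molecules; both levels on geometries from B3LYP-D3(BJ)/def2-SVP. Between B3LYP-D3(BJ)/def2-SVP and ωB97M-V/def2-TZVP this step's barrier moves by +3.8 kcal/mol: from 15.8 kcal/mol to 19.6 kcal/mol. Of its class 54 steps are computed alike: for them that move has a median of +3.3 kcal/mol, and eight of ten lie between +0.2 kcal/mol and +5.4 kcal/mol: this step lies inside that span. Take the barrier at B3LYP-D3(BJ)/def2-SVP of a next step computed alike and add the median of its class; the barrier at ωB97M-V/def2-TZVP should lie within 3.1 kcal/mol of that: it held in eight of ten or more of these steps. With nothing added this step's barriers at B3LYP-D3(BJ)/def2-SVP and at ωB97M-V/def2-TZVP lie 3.8 kcal/mol apart; the class's median added gives a sum of 19.1 kcal/mol, 0.5 kcal/mol away: within the allowance. This step is one of the 54 steps counted.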